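`FC(F)(F)[C:6]1=[C:1](C(F)(F)F)[C@@:2]2(C3CC3)O[C@@H:7]1[CH:4]=[CH:3]2`

The bonds that have to break are C2-C1 and C7-C6, and the reaction as drawn adds no new link between atoms: `FC(F)(F)[C:6]1=[C:1](C(F)(F)F)[C@@:2]2(C3CC3)O[C@@H:7]1[CH:4]=[CH:3]2>>FC(F)(F)[C:6]#[C:1]C(F)(F)F.C1CC1[c:2]1o[cH:7][cH:4][cH:3]1`. As drawn, from left to right, this step is a retro-Diels-Alder loss of an alkyne from a 7-oxanorbornadiene to a furan.

What does the reactant hold? Its six-membered carbon ring runs through C1, C2, C3, C4, C7 and C6, with one double bond between C6 and C1 and another between C3 and C4. An oxygen atom bridges C2 and C7. That bridge divides the molecule into two five-membered rings that share the oxygen: one contains C2, C3, C4 and C7, the other C2, C1, C6 and C7.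

What sits at the reacting atoms? C1 and C6 each bear a trifluoromethyl group and no hydrogen. C2 bears a cyclopropyl group and no hydrogen, whereas C7 bears one hydrogen. C3 and C4 bear one hydrogen each. C2 and C7 are the two stereocentres of the reactant. The two breaking bonds therefore differ at one end: C2-C1 runs from the carbon with the cyclopropyl group, and C7-C6 from the carbon with the hydrogen.

What is new once both bonds have gone? C6-C1 rises to a triple bond, and C1 and C6 form the centre of the alkyne, each bearing its trifluoromethyl group. In the ring that keeps the oxygen, C2-C3 rises to a double bond, C4-C7 rises to a double bond, and C3-C4 drops to a single bond. This ring is the furan, with the cyclopropyl group on C2 and a hydrogen on each of C3, C4 and C7.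

The geometries come from B3LYP-D3(BJ)/def2-SVP; the barriers, electronic energies in the gas phase, count from the reactant at its lowest located minimum. Between B3LYP/def2-SVP and B3LYP-D3(BJ)/def2-SVP this step's barrier moves by +0.5 kcal/mol: from 30.6 kcal/mol to 31.1 kcal/mol. Over 193 steps of the class, computed alike, that change has a median of 0.0 kcal/mol; its middle eight tenths run from -0.5 kcal/mol to +0.7 kcal/mol: this step lies inside that span. A small median move, 0.0 kcal/mol: what counts on a next step of this class computed alike is the allowance, 0.7 kcal/mol around the barrier at B3LYP/def2-SVP with the median added: it held in eight of ten or more of these steps. For this step the sum is 30.6 kcal/mol and the barrier at B3LYP-D3(BJ)/def2-SVP 31.1 kcal/mol: 0.5 kcal/mol apart, within the allowance; without the median added the miss is 0.5 kcal/mol; this step is one of the 193 steps counted.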